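Start with what has to be made and broken in `C[C-:5]([CH:1]=[CH2:8])[N+:2](C)=[CH2:9]>>C[C:5]1=[CH:1][CH2:8][CH2:9][N:2]1C`. The one new bond is C9-C8, between the methylene end of the vinyl group and the methylene end on nitrogen. No link between two atoms is lost outright; what goes is double-bond character. N2-C9 drops to a single bond. C1-C8 drops to a single bond as well. C5-C1 rises to a double bond. On the left, C5 carries the formal negative charge and N2 the formal positive charge; on the right, both charges are gone. The product is a neutral five-membered ring of N2, C5, C1, C8 and C9, with a methyl group on N2 and another on C5.

As drawn, from left to right, this step is a 1,5-electrocyclisation of a C-vinyl azomethine ylide.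

A chemist reading a paper meets a barrier at one level, so it pays to ask what the same saddle point gives at others. The saddle point and the minima on both sides were optimised at B3LYP-D3(BJ)/def2-SVP, and every other level here is a single point on those geometries. What does a change of level do to the barrier of this step? How high does the barrier stand at each level? And how much energy lies between the two sides at each one?

For what follows, energies are given in electronic energy at B3LYP-D3(BJ)/def2-SVP in the gas phase, unless something else is named, and a barrier is counted from the reactant at its lowest located minimum.

One level keeps the same functional on a different basis set, and in the calculation going from B3LYP-D3(BJ)/def2-SVP to B3LYP-D3(BJ)/6-31G(d)//B3LYP-D3(BJ)/def2-SVP, in electronic energy in the gas phase, moves the barrier, counted from the reactant at its lowest located minimum, by 0.9 kcal/mol, which counts as about the same. The next level has its own functional and its own basis set, and going from B3LYP-D3(BJ)/def2-SVP to M06-2X/6-311+G(d,p)//B3LYP-D3(BJ)/def2-SVP, in electronic energy in the gas phase, moves the barrier, counted from the reactant at its lowest located minimum, by 0.3 kcal/mol, which counts as about the same. Two levels remain, and they share one basis set; for the first of them, going from B3LYP-D3(BJ)/def2-SVP to ωB97M-V/def2-TZVP//B3LYP-D3(BJ)/def2-SVP, in electronic energy in the gas phase, lowers the barrier, counted from the reactant at its lowest located minimum, by 1.9 kcal/mol. For the second, going from B3LYP-D3(BJ)/def2-SVP to ωB97X-D/def2-TZVP//B3LYP-D3(BJ)/def2-SVP, in electronic energy in the gas phase, moves the barrier, counted from the reactant at its lowest located minimum, by 0.7 kcal/mol, which counts as about the same.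

With the shifts in hand, the heights themselves come next, in the same order of levels, with the geometry's own level at the head of the row. On the geometries optimised at B3LYP-D3(BJ)/def2-SVP, the saddle point's and those of the minima on both sides, the barrier in electronic energy above the reactant at its lowest located minimum in the gas phase comes to 12.9 kcal/mol at B3LYP-D3(BJ)/def2-SVP, 12.0 kcal/mol at B3LYP-D3(BJ)/6-31G(d), 12.6 kcal/mol at M06-2X/6-311+G(d,p), 11.0 kcal/mol at ωB97M-V/def2-TZVP and 12.2 kcal/mol at ωB97X-D/def2-TZVP.

That leaves the two sides of the reaction, `C=C[C-](C)[N+](=C)C` and `CC1=CCCN1C`. The geometry's own level gives a reaction energy of -38.2 kcal/mol in electronic energy between the separate, relaxed molecules of the two sides at B3LYP-D3(BJ)/def2-SVP in the gas phase. Next comes a reaction energy of -40.9 kcal/mol in electronic energy between the separate, relaxed molecules of the two sides at B3LYP-D3(BJ)/6-31G(d)//B3LYP-D3(BJ)/def2-SVP in the gas phase. The third level has a reaction energy of -42.8 kcal/mol in electronic energy between the separate, relaxed molecules of the two sides at M06-2X/6-311+G(d,p)//B3LYP-D3(BJ)/def2-SVP in the gas phase. The fourth has a reaction energy of -46.1 kcal/mol in electronic energy between the separate, relaxed molecules of the two sides at ωB97M-V/def2-TZVP//B3LYP-D3(BJ)/def2-SVP in the gas phase. The fifth has a reaction energy of -44.7 kcal/mol in electronic energy between the separate, relaxed molecules of the two sides at ωB97X-D/def2-TZVP//B3LYP-D3(BJ)/def2-SVP in the gas phase.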